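A: In `CO[C:3]1=[C:1](OC)[C@@H:8](Oc2ccccc2)[C:2]1=O>>CO[C:3](/[C:1](OC)=[CH:8]\Oc1ccccc1)=[C:2]=O` one bond has to be broken, C2-C8, and no bond has to be made between atoms that start out apart.

B: What happens to the bonds that stay?

A: C2-C3 rises to a double bond, C1-C8 rises to a double bond, and C3-C1 drops to a single bond.

B: Which atom carries what?

A: The left side has a ring of four carbons: C1, C2, C3 and C8. C1 and C3 each carry a methoxy group, C2 carries the carbonyl oxygen, and C8 carries the phenoxy group and a hydrogen. On the right the ring is gone. The carbons now run as an open chain, C8, C1, C3, C2, with the phenoxy group still on C8 and the oxygen still on C2.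

A: The step drawn here, read from left to right, is an electrocyclic ring opening of a cyclobutenone to a vinylketene.

B: Where does the geometry of the path come from?

A: The saddle point and the minima on both sides were optimised at B3LYP-D3(BJ)/def2-SVP. Every other level here is a single point on those geometries.

B: Then two questions are open. How high is the barrier at each level? And how far apart do the levels put it?

A: Let us take the shifts, and the barriers behind them. What follows is electronic energy at B3LYP-D3(BJ)/def2-SVP in the gas phase wherever nothing else is named, with each barrier counted from the reactant at its lowest located minimum.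

B: Begin with the level that keeps the basis set of the geometry's own level. What does B3LYP/def2-SVP do?

A: Set against B3LYP-D3(BJ)/def2-SVP, B3LYP/def2-SVP//B3LYP-D3(BJ)/def2-SVP raises the barrier, counted from the reactant at its lowest located minimum, by 4.0 kcal/mol, both in electronic energy in the gas phase.

B: Now the other functional, with its triple-zeta Pople basis set. What of ωB97X-D/6-311+G(d,p)?

A: Set against B3LYP-D3(BJ)/def2-SVP, ωB97X-D/6-311+G(d,p)//B3LYP-D3(BJ)/def2-SVP raises the barrier, counted from the reactant at its lowest located minimum, by 5.8 kcal/mol, both in electronic energy in the gas phase.

B: And the same functional with the remaining basis set, ωB97X-D/def2-TZVP?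

A: Set against B3LYP-D3(BJ)/def2-SVP, ωB97X-D/def2-TZVP//B3LYP-D3(BJ)/def2-SVP raises the barrier, counted from the reactant at its lowest located minimum, by 5.9 kcal/mol, both in electronic energy in the gas phase.

B: What are the barriers themselves, in that order, with the geometry's own level at the head?

A: The calculation finds a barrier in electronic energy above the reactant at its lowest located minimum at B3LYP-D3(BJ)/def2-SVP in the gas phase that comes to 36.3 kcal/mol.

B: And the single points?

A: The same saddle point carries a barrier in electronic energy above the reactant at its lowest located minimum at B3LYP/def2-SVP//B3LYP-D3(BJ)/def2-SVP in the gas phase that comes to 40.3 kcal/mol. Next comes a barrier in electronic energy above the reactant at its lowest located minimum at ωB97X-D/6-311+G(d,p)//B3LYP-D3(BJ)/def2-SVP in the gas phase that comes to 42.1 kcal/mol. The last of the series is a barrier in electronic energy above the reactant at its lowest located minimum at ωB97X-D/def2-TZVP//B3LYP-D3(BJ)/def2-SVP in the gas phase that comes to 42.2 kcal/mol.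

B: Now the two ends of the step, `COC1=C(OC)[C@@H](Oc2ccccc2)C1=O` and `COC(=C=O)/C(=C\Oc1ccccc1)OC`. What stands between the closed ring and the open chain, in the same order of levels?

A: These two molecules come with a 15.0 kcal/mol reaction energy in electronic energy between the separate, relaxed molecules of the two sides at B3LYP-D3(BJ)/def2-SVP in the gas phase. Then stands a 16.6 kcal/mol reaction energy in electronic energy between the separate, relaxed molecules of the two sides at B3LYP/def2-SVP//B3LYP-D3(BJ)/def2-SVP in the gas phase. Next comes a 19.6 kcal/mol reaction energy in electronic energy between the separate, relaxed molecules of the two sides at ωB97X-D/6-311+G(d,p)//B3LYP-D3(BJ)/def2-SVP in the gas phase. The series closes with a 19.5 kcal/mol reaction energy in electronic energy between the separate, relaxed molecules of the two sides at ωB97X-D/def2-TZVP//B3LYP-D3(BJ)/def2-SVP in the gas phase.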